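I start with the drawing: `CCC(=O)c1ccc(/[N:4]=[CH:6]/[C:8](C)=[N+:1]=[N-:9])cc1>>CCC(=O)c1ccc(-[n:4]2[cH:6][c:8](C)[n:1][n:9]2)cc1`. N4 carries a benzene ring with a ketone para to it. C6 carries one hydrogen. C8 carries a methyl group and is bound to N1. N9 is the terminal diazo nitrogen. As drawn, from left to right, this step is a ring closure of an alpha-diazoimine to a 1,2,3-triazole. One bond forms, N4-N9. No bond breaks. The product has a five-membered ring.

Before any number, I go through what a forecaster made of these structures. The forecaster reasoned that the lone pair on N4 would attack N9. It reasoned that the electron count was already right for the product, so the barrier should be low. The forecaster argued that the para ketone would drain density from N4 and nudge the barrier upward. It reasoned that the methyl group on C8 would offset this slightly. It expected a further cost from bending the diazo unit into the ring. The forecaster judged that swapping a high-energy diazo unit and an imine for a triazole should be strongly downhill. It thought the lost conjugation through the aryl ring would temper that.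

Now I need a number. Energies are given in electronic energy at ωB97M-V/def2-TZVP//B3LYP-D3(BJ)/def2-SVP in the gas phase, unless something else is named, and a barrier is counted from the minimum at the reactant end of the path. The calculation gives a 9.1 kcal/mol barrier in electronic energy above the minimum at the reactant end of the path at ωB97M-V/def2-TZVP//B3LYP-D3(BJ)/def2-SVP in the gas phase. As to the climb, the blind forecast of 11.0 kcal/mol for the barrier in electronic energy above the minimum at the reactant end of the path at ωB97M-V/def2-TZVP//B3LYP-D3(BJ)/def2-SVP in the gas phase came out 1.9 kcal/mol too high, which counts as a hit.

I commit to that figure and change the kind of energy. With zero-point energy I reach an 8.8 kcal/mol barrier in electronic energy with zero-point energy above the minimum at the reactant end of the path at ωB97M-V/def2-TZVP//B3LYP-D3(BJ)/def2-SVP in the gas phase. Enthalpy brings an 8.2 kcal/mol barrier in enthalpy above the minimum at the reactant end of the path at ωB97M-V/def2-TZVP//B3LYP-D3(BJ)/def2-SVP in the gas phase. I take the free energy of activation to be the free-energy gap between the saddle point and the reactant minimum, the quantity that fixes the rate. Here I find a 10.1 kcal/mol barrier in free energy (harmonic, 1 atm) above the minimum at the reactant end of the path at ωB97M-V/def2-TZVP//B3LYP-D3(BJ)/def2-SVP in the gas phase. Treating the low modes differently gives a 9.6 kcal/mol barrier in free energy (low modes after Grimme, 1 atm) above the minimum at the reactant end of the path at ωB97M-V/def2-TZVP//B3LYP-D3(BJ)/def2-SVP in the gas phase. For the other standard state I have a 10.1 kcal/mol barrier in free energy (harmonic, 1 M) above the minimum at the reactant end of the path at ωB97M-V/def2-TZVP//B3LYP-D3(BJ)/def2-SVP in the gas phase. Its low-mode counterpart is a 9.6 kcal/mol barrier in free energy (low modes after Grimme, 1 M) above the minimum at the reactant end of the path at ωB97M-V/def2-TZVP//B3LYP-D3(BJ)/def2-SVP in the gas phase.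

Next I keep the geometries and change the level. On the geometries optimised at B3LYP-D3(BJ)/def2-SVP, the saddle point's and those of the minima on both sides, the barrier in electronic energy above the minimum at the reactant end of the path in the gas phase comes to 6.7 kcal/mol at B3LYP-D3(BJ)/def2-SVP, 6.5 kcal/mol at B3LYP-D3(BJ)/6-31G(d), 11.2 kcal/mol at M06-2X/def2-TZVP, 9.1 kcal/mol at ωB97X-D/6-311+G(d,p) and 9.1 kcal/mol at ωB97M-V/def2-TZVP. I compare each with the level of the geometry. To begin, going from B3LYP-D3(BJ)/def2-SVP to B3LYP-D3(BJ)/6-31G(d)//B3LYP-D3(BJ)/def2-SVP, in electronic energy in the gas phase, moves the barrier, counted from the minimum at the reactant end of the path, by 0.2 kcal/mol, which counts as about the same. Then, going from B3LYP-D3(BJ)/def2-SVP to M06-2X/def2-TZVP//B3LYP-D3(BJ)/def2-SVP, in electronic energy in the gas phase, raises the barrier, counted from the minimum at the reactant end of the path, by 4.5 kcal/mol. Next, going from B3LYP-D3(BJ)/def2-SVP to ωB97X-D/6-311+G(d,p)//B3LYP-D3(BJ)/def2-SVP, in electronic energy in the gas phase, raises the barrier, counted from the minimum at the reactant end of the path, by 2.4 kcal/mol.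

Solvent comes last, and I take the four models in turn. To begin, going from the gas phase to a conductor-like polarizable continuum model of acetonitrile at B3LYP-D3(BJ)/def2-SVP, in electronic energy, moves the barrier, counted from the minimum at the reactant end of the path, by 0.8 kcal/mol, which counts as about the same. Then, going from the gas phase to the SMD (solvation model based on density) continuum model of acetonitrile at B3LYP-D3(BJ)/def2-SVP, in electronic energy, moves the barrier, counted from the minimum at the reactant end of the path, by 0.2 kcal/mol, which counts as about the same. Next, going from the gas phase to a conductor-like polarizable continuum model of toluene at B3LYP-D3(BJ)/def2-SVP, in electronic energy, moves the barrier, counted from the minimum at the reactant end of the path, by 0.5 kcal/mol, which counts as about the same. Finally, going from the gas phase to the SMD (solvation model based on density) continuum model of toluene at B3LYP-D3(BJ)/def2-SVP, in electronic energy, moves the barrier, counted from the minimum at the reactant end of the path, by 0.2 kcal/mol, which counts as about the same.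

I turn to where the step leads. The step ends at a -25.2 kcal/mol reaction energy in electronic energy between the minima at the two ends of the path at ωB97M-V/def2-TZVP//B3LYP-D3(BJ)/def2-SVP in the gas phase. The geometry's own level gives a -20.1 kcal/mol reaction energy in electronic energy between the minima at the two ends of the path at B3LYP-D3(BJ)/def2-SVP in the gas phase. The blind forecast of -22.0 kcal/mol for the reaction energy in electronic energy between the minima at the two ends of the path at ωB97M-V/def2-TZVP//B3LYP-D3(BJ)/def2-SVP in the gas phase came out 3.2 kcal/mol too high.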